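`COC(=O)c1ccc(C[CH2:5][C:2](=O)[CH:4]=[N+:8]=[N-:6])cc1>>COC(=O)c1ccc(C[CH2:5][CH:4]=[C:2]=O)cc1.[N:8]#[N:6]`

`O=[C:2]([CH:4]=[N+:8]=[N-:6])[CH2:5]CC1CCC1>>[N:6]#[N:8].O=[C:2]=[CH:4][CH2:5]CC1CCC1`

As drawn, from left to right, either reaction is a Wolff rearrangement.

In both reactions the reacting end of the molecule is the same: a carbonyl carbon, C2, carries a diazo carbon, C4, on one side and a methylene carbon, C5, on the other. C4 bears one hydrogen and is doubly bonded to N8, which has a formal positive charge and is doubly bonded in turn to the terminal N6, with its formal negative charge. Each molecule is thus a diazoketone. In both reactions the bond C5-C4 forms, while C5-C2 and C4-N8 break. C2-C4 rises to a double bond, and N8-N6 becomes a triple bond. C5 is also bonded to a second methylene carbon, which carries no label and holds the one group that differs. In the 4-(methoxycarbonyl)phenyl member this group is a benzene ring with a methyl ester para to the chain; in the cyclobutyl member it is a saturated four-membered carbon ring, joined through one of its ring carbons. The group is thus separated from C5 by one unlabelled carbon, and none of its atoms carries a label. Each reaction gives dinitrogen, made up of N8 and N6, and a ketene in which C2 is doubly bonded to the oxygen and to C4, and C4 holds C5 and one hydrogen.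

No structure is optimised anew for the other kind of energy: geometries and harmonic frequencies are those of B3LYP-D3(BJ)/def2-SVP; the zero of both barriers is the reactant at its lowest located minimum; a gap is called only where it is larger than 1.0 kcal/mol; the level and the medium stay the same throughout: B3LYP-D3(BJ)/def2-SVP, in the gas phase; 298.15 K and 1 atm, ideal gas, are the conditions of the free energies.

In electronic energy one finds a barrier of 44.1 kcal/mol for the 4-(methoxycarbonyl)phenyl member and of 43.6 kcal/mol for the cyclobutyl member: the two lie 0.5 kcal/mol apart, too close to call.

In free energy, the 4-(methoxycarbonyl)phenyl member has a barrier of 40.2 kcal/mol and the cyclobutyl member one of 38.8 kcal/mol: the cyclobutyl member has the lower barrier, by 1.4 kcal/mol.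

With the change of the kind of energy the 4-(methoxycarbonyl)phenyl member's barrier moves by -3.9 kcal/mol and the cyclobutyl member's by -4.8 kcal/mol; the cyclobutyl member's barrier less the 4-(methoxycarbonyl)phenyl member's makes a gap of -0.5 kcal/mol before the change and of -1.4 kcal/mol after, a move of 0.9 kcal/mol.

Among 65 counted pairs that 69 reactions of the class form, a barrier's move has a median size of 5.0 kcal/mol, a gap's move one of 1.0 kcal/mol, and eight of ten gaps move by no more than 1.9 kcal/mol; 24 of the pairs have a gap that is called in electronic energy: in free energy the order is kept in 16 of these, turned round in 1 and too close to call in 7; this pair is among those counted.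

If a further pair of this class is in question, carry the gap over from electronic energy to free energy unchanged and allow 1.9 kcal/mol, which covers eight cases of ten; a single barrier is another matter: its median move, 5.0 kcal/mol, is at least twice the gap's, 1.0 kcal/mol; how true the harmonic treatment is lies outside these numbers.

Here the gap moves by 0.9 kcal/mol, which is within the allowance of 1.9 kcal/mol; and an order that cannot be called in electronic energy is called in free energy: the lower barrier is the cyclobutyl member's.

How often such an estimate holds was counted on some computed cases of the class; for further cases it may hold less often.

Outside that comparison, on the same geometries, the more reliable ωB97M-V/def2-TZVP gives electronic barriers of 35.1 kcal/mol for the 4-(methoxycarbonyl)phenyl member and 33.4 kcal/mol for the cyclobutyl member. By those values the cyclobutyl member has the lower barrier.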